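`F/[CH:2]=[CH:8]/[CH:6]=[CH2:4].C1COC([CH:3]=[O:5])O1`

What else changes from member to member, along with the barrier, when one group on a diene is exchanged in its ring closure with an aldehyde?

The position that varies is the group on C2, and five groups are tried there: fluoro, methoxymethyl, methyl, methylthio and 2-furyl. The five dienes, in that order, are `C=C/C=C/F`, `C=C/C=C/COC`, `C=C/C=C/C`, `C=C/C=C/SC` and `C=C/C=C/c1ccco1`. The partner in every member is the aldehyde `[O:5]=[CH:3]C1OCCO1`, whose carbonyl carbon C3 bears a ring of five atoms with two oxygens. Written out for the fluoro member, the reaction is `F/[CH:2]=[CH:8]/[CH:6]=[CH2:4].C1COC([CH:3]=[O:5])O1>>F[C@H:2]1[CH:8]=[CH:6][CH2:4][O:5][C@H:3]1C1OCCO1`, and its product is `F[C@H]1C=CCO[C@H]1C1OCCO1`.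

All five members share the same change of bonds. Two bonds form: C2-C3 joins the diene end that bears the group to the carbonyl carbon, and C4-O5 joins the methylene end of the diene to the carbonyl oxygen. The reacting atoms C2, C8, C6, C4, O5 and C3 form a ring of six atoms at the transition state. In the drawn product, C2-C8 drops to a single bond, C6-C4 drops to a single bond, C3-O5 drops to a single bond and C8-C6 rises to a double bond.

What differs sits on one atom. C2 is the carbon that takes up the new bond to C3. The varied group therefore stands directly on a reacting atom, while C8, C6, C4, O5 and C3 carry the same substituents in every member. Read by the atom bound to C2, the members fall into three groups. In the methoxymethyl, methyl and 2-furyl members a carbon is bound to C2; in the methylthio member it is a sulfur, and in the fluoro member a fluorine. One atom further out, that carbon is in turn bound to an oxygen in the methoxymethyl and 2-furyl members, and it bears hydrogens alone in the methyl member. The 2-furyl member carries a ring on C2.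

Two questions stay open. How high is the barrier for each group? And which other quantity changes along with it, taken one at a time?

One convention covers what comes next: unless the sentence names something else, read every energy as electronic energy at ωB97M-V/def2-TZVP on geometries from B3LYP-D3(BJ)/def2-SVP in the gas phase and every barrier as measured from the separated molecules. Setting neighbours side by side, the barrier in electronic energy above the separated molecules at ωB97M-V/def2-TZVP//B3LYP-D3(BJ)/def2-SVP in the gas phase for the fluoro member, 20.8 kcal/mol, is higher than that for the methoxymethyl member, 19.6 kcal/mol. In the next pair, the barrier in electronic energy above the separated molecules at ωB97M-V/def2-TZVP//B3LYP-D3(BJ)/def2-SVP in the gas phase for the methyl member, 20.4 kcal/mol, and that for the methylthio member, 20.5 kcal/mol, are about the same. The remaining group comes with a barrier for the 2-furyl member of 20.8 kcal/mol in electronic energy above the separated molecules at ωB97M-V/def2-TZVP//B3LYP-D3(BJ)/def2-SVP in the gas phase. The calculation finds a range of 1.2 kcal/mol between the lowest and the highest value of the barrier in electronic energy above the separated molecules at ωB97M-V/def2-TZVP//B3LYP-D3(BJ)/def2-SVP in the gas phase in the series.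

Now the first candidate quantity, the energy of the whole reaction. In rising order of the reaction energy in electronic energy between the separate, relaxed molecules of the two sides at ωB97M-V/def2-TZVP//B3LYP-D3(BJ)/def2-SVP in the gas phase: the methylthio member, -29.5 kcal/mol, and the methyl member, -29.4 kcal/mol, and the methoxymethyl member, -29.3 kcal/mol, and the fluoro member, -28.9 kcal/mol, about the same; the 2-furyl member, -24.5 kcal/mol.

The next candidate is a distance at the transition state. For the charges that come up as well, the charges are IAO charges and the bond orders are of Wiberg's kind, in the IAO basis, at B3LYP-D3(BJ)/def2-SVP. The transition state is central in all five members. What length does the forming carbon-oxygen bond have at that point? In rising order of the length of C4-O5 at the transition state: the 2-furyl member, 1.95 Å, and the methylthio member, 1.96 Å, about the same; the methoxymethyl member, 2.02 Å, and the methyl member, 2.04 Å, about the same; the fluoro member, 2.09 Å. And the new carbon-carbon bond? The optimised structures have C2-C3 at 2.01 Å at the transition state of the fluoro member, C2-C3 at 2.06 Å at the transition state of the methoxymethyl member and C2-C3 at 2.03 Å at the transition state of the methyl member. The two other groups come with C2-C3 at 2.09 Å at the transition state of the methylthio member and C2-C3 at 2.07 Å at the transition state of the 2-furyl member.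

The last candidate belongs to the atom that carries the group. What charge does C2 bear at the transition state in each member? The calculation assigns a charge of 0.14 e on C2 at the transition state of the fluoro member, a charge of -0.15 e on C2 at the transition state of the methoxymethyl member and a charge of -0.13 e on C2 at the transition state of the methyl member. The two other groups come with a charge of -0.26 e on C2 at the transition state of the methylthio member and a charge of -0.16 e on C2 at the transition state of the 2-furyl member.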